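We begin with the bonds that have to be made and broken in this step on the board, `COC[CH2:7][C:1](=[O:5])[N-:4][O:6][C:2](C)=O>>COC[CH2:7][N:4]=[C:1]=[O:5].C[C:2](=O)[O-:6]`: C7-N4 forms, C7-C1 breaks and N4-O6 breaks. C1-N4 rises to a double bond. So C7 changes partner, from C1 to N4, and O6 departs with C2 as the carboxylate ion. The negative charge stands on N4 as drawn and on O6 in the product. As drawn, from left to right, this step is a Lossen rearrangement of an O-acyl hydroxamate anion to an isocyanate and a carboxylate ion.

How high does the saddle point stand above the reactant? And since one saddle point can be quoted as several numbers, what does each of them say for this step? We fix our convention first: energies are given in electronic energy at ωB97M-V/def2-TZVP//B3LYP-D3(BJ)/ma-def2-SVP (with p functions on hydrogen) in a conductor-like polarizable continuum model of water, unless something else is named, and a barrier is counted from the reactant at its lowest located minimum; the geometries were optimised in that medium too. On that footing the calculation finds a barrier above the reactant at its lowest located minimum, in electronic energy at ωB97M-V/def2-TZVP//B3LYP-D3(BJ)/ma-def2-SVP (with p functions on hydrogen) in a conductor-like polarizable continuum model of water that comes to 31.3 kcal/mol.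

Now we walk through the kinds of energy, starting from this bare electronic energy. The first stop is a barrier above the reactant at its lowest located minimum, in electronic energy with zero-point energy at ωB97M-V/def2-TZVP//B3LYP-D3(BJ)/ma-def2-SVP (with p functions on hydrogen) in a conductor-like polarizable continuum model of water that comes to 28.5 kcal/mol. The enthalpy of activation is the difference in enthalpy between the saddle point and the reactant, the heat taken up at constant pressure in reaching the saddle point. For this step we write down a barrier above the reactant at its lowest located minimum, in enthalpy at ωB97M-V/def2-TZVP//B3LYP-D3(BJ)/ma-def2-SVP (with p functions on hydrogen) in a conductor-like polarizable continuum model of water that comes to 29.1 kcal/mol. Free energy comes next, with a barrier above the reactant at its lowest located minimum, in free energy (harmonic, 1 atm) at ωB97M-V/def2-TZVP//B3LYP-D3(BJ)/ma-def2-SVP (with p functions on hydrogen) in a conductor-like polarizable continuum model of water that comes to 27.1 kcal/mol. Changing how the low modes are treated, we arrive at a barrier above the reactant at its lowest located minimum, in free energy (low modes after Grimme, 1 atm) at ωB97M-V/def2-TZVP//B3LYP-D3(BJ)/ma-def2-SVP (with p functions on hydrogen) in a conductor-like polarizable continuum model of water that comes to 27.8 kcal/mol. The standard state is the last switch we have here. With harmonic modes the step has a barrier above the reactant at its lowest located minimum, in free energy (harmonic, 1 M) at ωB97M-V/def2-TZVP//B3LYP-D3(BJ)/ma-def2-SVP (with p functions on hydrogen) in a conductor-like polarizable continuum model of water that comes to 27.1 kcal/mol. With the Grimme treatment it has a barrier above the reactant at its lowest located minimum, in free energy (low modes after Grimme, 1 M) at ωB97M-V/def2-TZVP//B3LYP-D3(BJ)/ma-def2-SVP (with p functions on hydrogen) in a conductor-like polarizable continuum model of water that comes to 27.8 kcal/mol.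

Next we hold the geometries still and change the level alone. With the saddle point and the minima on both sides kept as optimised at B3LYP-D3(BJ)/ma-def2-SVP (with p functions on hydrogen), the barrier in electronic energy above the reactant at its lowest located minimum in a conductor-like polarizable continuum model of water comes to 28.7 kcal/mol at B3LYP-D3(BJ)/ma-def2-SVP (with p functions on hydrogen), 25.6 kcal/mol at B3LYP-D3(BJ)/def2-TZVP, 30.4 kcal/mol at PBE0-D3(BJ)/def2-TZVP, 30.7 kcal/mol at ωB97X-D/def2-TZVP and 31.3 kcal/mol at ωB97M-V/def2-TZVP.

The medium comes last, on those same geometries. Going from the gas phase to a conductor-like polarizable continuum model of dichloromethane at B3LYP-D3(BJ)/ma-def2-SVP (with p functions on hydrogen), both on the geometries optimised in a conductor-like polarizable continuum model of water, in electronic energy, moves the barrier, counted from the reactant at its lowest located minimum, by 0.2 kcal/mol, which counts as about the same. Going from the gas phase to a conductor-like polarizable continuum model of acetonitrile at B3LYP-D3(BJ)/ma-def2-SVP (with p functions on hydrogen), both on the geometries optimised in a conductor-like polarizable continuum model of water, in electronic energy, moves the barrier, counted from the reactant at its lowest located minimum, by 0.0 kcal/mol, which counts as about the same. Going from the gas phase to a conductor-like polarizable continuum model of water at B3LYP-D3(BJ)/ma-def2-SVP (with p functions on hydrogen), both on the geometries optimised in a conductor-like polarizable continuum model of water, in electronic energy, moves the barrier, counted from the reactant at its lowest located minimum, by 0.0 kcal/mol, which counts as about the same.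

Now we look at where the step leads. The path closes with a -28.1 kcal/mol reaction energy between the minima at the two ends of the path, in electronic energy at ωB97M-V/def2-TZVP//B3LYP-D3(BJ)/ma-def2-SVP (with p functions on hydrogen) in a conductor-like polarizable continuum model of water. The same two minima show a -33.0 kcal/mol reaction energy between the minima at the two ends of the path, in electronic energy at B3LYP-D3(BJ)/ma-def2-SVP (with p functions on hydrogen) in a conductor-like polarizable continuum model of water.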